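On seeing the structures, the forecaster thought about what kind of step this would be. The step as drawn is `C=CC[N+:3](=[CH2:8])[O-:5].CN(C)C(=O)[C:4]#[CH:2]>>C=CC[N:3]1[CH2:8][CH:2]=[C:4](C(=O)N(C)C)[O:5]1`. As drawn, from left to right, this step is a 1,3-dipolar cycloaddition of a nitrone to an alkyne. Partner A is `C=CC[N+:3](=[CH2:8])[O-:5]`, which bears N3, O5 and C8, and partner B is `[CH:2]#[C:4]C(=O)N(C)C`, which bears C2 and C4.

In partner A, N3 carries O5, a double bond to the methylene carbon C8, and a three-carbon chain ending in a double bond. In partner B, C2 is the alkyne carbon bearing hydrogen, and C4 carries the dimethylamide group. Two bonds form, C8-C2 and O5-C4, and the drawn product holds a five-membered ring of N3, C8, C2, C4 and O5. C8-N3 drops to a single bond, and C2-C4 goes from a triple bond to a double bond.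

What has to be settled before any calculation? The forecaster mistook C8 for the nucleophilic end of the dipole, with its largest coefficient there, though in a nitrone that end, with the larger HOMO coefficient, is the oxygen. It reasoned that conjugation with the carbonyl group should make C2 the more electrophilic alkyne carbon. On that mistaken view of the dipole, the strongest orbital interaction should then join C8 and C2. By the same mistake, the forecaster thought that O5 would be the less nucleophilic atom, so O5-C4 should stay the longer contact at the saddle point. It argued that the alkyne would have to bend, and it reasoned that this should stretch the oxygen contact further.

How high should the barrier be? One would expect a cost for distorting a linear alkyne. The forecaster reasoned that the amide should be a weak activator, since its nitrogen lone pair would donate back into the carbonyl. The forecaster inferred a single figure for the barrier from these considerations. It concluded that both forming bonds would still be long and the alkyne only partly bent, so the transition state should be early.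

Is there a saddle point joining the two sides? The optimised structure has a single imaginary frequency of 400i cm-1, and along the path the bonds change in one stage. How long is C8-C2 there? The saddle point shows a C8-C2 distance of 2.08 Å at the transition state. The forecast of 2.15 Å for C8-C2 proved 0.07 Å too long, which counts as a hit. And the oxygen contact? The same structure has an O5-C4 distance of 2.27 Å. The forecast of 2.45 Å for O5-C4 proved 0.18 Å too long. For scale, the product has a C8-C2 distance of 1.50 Å at the product end of the path and an O5-C4 distance of 1.37 Å.

How far have the bonds come at the saddle point? Bond orders are Wiberg bond orders in the IAO basis and charges are IAO charges, at B3LYP-D3(BJ)/def2-SVP. The forming bonds stand at a bond order of 0.41 for C8-C2 at the transition state and a bond order of 0.24 for O5-C4. The bonds already present in the reactants carry a bond order of 1.36 for C8-N3, a bond order of 2.45 for C2-C4 and a bond order of 1.27 for N3-O5. Measured against the whole path, C8-C2 has made 39% of its change in bond order, and O5-C4 has made 23% of its change in bond order. The two forming bonds have made 31% of their change in bond order on average. The blind forecast that the transition state would be early holds: this is an early transition state.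

Which forming bond carries the motion across the saddle point? C8-C2 is further along than O5-C4 at the transition state. In the motion itself, of the stretching of the two forming bonds in the imaginary mode, C8-C2 makes up 78%.

Does charge pass between the partners? Partner A has given up 0.07 e of charge at the transition state, and partner B has taken up 0.07 e of charge at the transition state.

What remains is energy. The setting, unless another is named: electronic energy, ωB97M-V/def2-TZVP//B3LYP-D3(BJ)/def2-SVP, the gas phase, with a barrier measured from the separated molecules. Which pair of orbitals stands closer? The gap from the HOMO of partner A to the LUMO of partner B at B3LYP-D3(BJ)/def2-SVP, 5.3 eV, is smaller than the gap from the HOMO of partner B to the LUMO of partner A at B3LYP-D3(BJ)/def2-SVP, 6.0 eV. What does it cost to bring each partner to its saddle-point shape? The electronic distortion energy of partner A at B3LYP-D3(BJ)/def2-SVP in the gas phase, 12.4 kcal/mol, is larger than that of partner B, 8.6 kcal/mol. Set against this cost is an electronic interaction energy of -20.0 kcal/mol between the two distorted partners at the transition state at B3LYP-D3(BJ)/def2-SVP in the gas phase. Where does the step end? The calculation gives the step a -51.7 kcal/mol reaction energy between the separate, relaxed molecules of the two sides, in electronic energy at ωB97M-V/def2-TZVP//B3LYP-D3(BJ)/def2-SVP in the gas phase.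

How high is the saddle point itself? In the calculation, keeping the structures of the saddle point and of the minima on both sides as B3LYP-D3(BJ)/def2-SVP gave them, the barrier in electronic energy above the separated molecules in the gas phase is 3.8 kcal/mol at M06-2X/6-31G(d), 4.5 kcal/mol at PBE0-D3(BJ)/def2-TZVP and 7.7 kcal/mol at ωB97M-V/def2-TZVP. The blind forecast of 13.0 kcal/mol for the barrier in electronic energy above the separated molecules at ωB97M-V/def2-TZVP//B3LYP-D3(BJ)/def2-SVP in the gas phase proved 5.3 kcal/mol too high.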